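The forecaster's first thought, on seeing `C/[N:8]=[C:5](\C)[C:7](C)=[C:6]=O`, was that the lone pair on N8 would reach across to C6, the middle carbon of the ketene end. Follow that thought with me.

What do the drawn structures themselves say? Look at the labelled reaction, `C/[N:8]=[C:5](\C)[C:7](C)=[C:6]=O>>C[N:8]1[C:6](=O)[C:7](C)=[C:5]1C`. N8 is doubly bonded to C5. C5 is singly bonded to C7. C7 is doubly bonded to C6, and C6 carries the oxygen. In the product `C[C:7]1=[C:5](C)[N:8](C)[C:6]1=O` these four atoms make a ring. The new bond is N8-C6, which forms. C7-C6 drops to a single bond. C5-C7 rises to a double bond. C5-N8 drops to a single bond. Four atoms, four bonds that change, and a ring of four atoms at the transition state.

Now, how did the forecaster get from there to its guesses? The forecaster reasoned that the methyl group on N8 would leave the lone pair turned toward the ketene side, so that no costly isomerization should be needed beforehand. It reasoned that the lone pair could approach C6 roughly in the plane of the ketene, and it expected this mode of attack to keep the barrier from becoming very high. The forecaster thought that the small unsaturated ring would hold the product near the reactant in energy. The forecaster argued that the methyl groups on C5 and C7 would lift the ketene and the imine slightly, and that the three methyl groups in the small ring would lift the product somewhat. It reasoned that these effects should put the transition state in the middle of the path. The forecaster reasoned that nitrogen would be a good nucleophile toward a ketene, so the forming bond was expected to be still fairly long at the saddle point, yet it expected clear overlap there.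

That is the expectation. What does the calculation give? Begin with geometry. The saddle point shows N8-C6 measuring 1.91 Å at the transition state, and the closed ring ends with N8-C6 measuring 1.46 Å at the product end of the path. How is the bonding described there? A word on definitions: charges are IAO charges and bond orders are Wiberg bond orders in the IAO basis, at B3LYP-D3(BJ)/def2-SVP. The calculation gives N8-C6 with a bond order of 0.48 at the transition state, and N8-C6 has made 47% of its change in bond order. Around the rest of the ring you find C7-C6 with a bond order of 1.31, C5-C7 with a bond order of 1.25 and C5-N8 with a bond order of 1.48. As for the course of the closure, the path has a single stage.

You now need energies, and with them a convention: what follows is electronic energy at ωB97M-V/def2-TZVP on geometries from B3LYP-D3(BJ)/def2-SVP in the gas phase wherever nothing else is named, with each barrier counted from the minimum at the reactant end of the path. How high is the climb? The calculation gives a 13.2 kcal/mol barrier in electronic energy above the minimum at the reactant end of the path at ωB97M-V/def2-TZVP//B3LYP-D3(BJ)/def2-SVP in the gas phase. Does the choice of functional matter? You can see for yourself: the same saddle point gives a barrier in electronic energy above the minimum at the reactant end of the path in the gas phase of 11.4 kcal/mol at B3LYP-D3(BJ)/def2-SVP, 15.0 kcal/mol at M06-2X/def2-TZVP and 13.2 kcal/mol at ωB97M-V/def2-TZVP. Across the whole step the calculation gives a reaction energy of -1.1 kcal/mol in electronic energy between the minima at the two ends of the path at ωB97M-V/def2-TZVP//B3LYP-D3(BJ)/def2-SVP in the gas phase.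

Now take the guesses one at a time. On the height of the climb: the blind forecast of 23.0 kcal/mol for the barrier in electronic energy above the minimum at the reactant end of the path at ωB97M-V/def2-TZVP//B3LYP-D3(BJ)/def2-SVP in the gas phase came out 9.8 kcal/mol too high. On where the saddle point lies along the path: the blind forecast that the transition state would be central holds: the transition state is central. On the forming bond: the blind forecast of 1.95 Å for N8-C6 at the transition state came out 0.04 Å too long, which counts as a hit.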